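`C[C:3](C)=[CH:7][CH2:9][O:2][S@:5](=O)C1CC1`

Five atoms, C3, C7, C9, O2 and S5, form the ring in which the bonds change in `C[C:3](C)=[CH:7][CH2:9][O:2][S@:5](=O)C1CC1>>C[C:3](C)([CH:7]=[CH2:9])[S@@:5](=O)(C1CC1)=[O:2]`. As drawn, from left to right, this step is a [2,3] rearrangement of an allyl sulfinate to an allyl sulfone. In the reactant, S5 carries a doubly bonded oxygen, a cyclopropyl group and O2, and O2 is joined to the methylene carbon C9. C9 is attached to C7, which is double-bonded to C3, and C3 bears two methyl groups. As drawn, C3-S5 forms and C9-O2 breaks. In the same step, C7-C9 rises to a double bond, C3-C7 drops to a single bond and O2-S5 rises to a double bond. Does the new bond to sulfur keep pace with the loss of the old bond to oxygen, or does one run ahead? How far apart are these atoms at the transition state, and where does that structure lie between reactant and product?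

In what comes next, the bond orders are of Wiberg's kind, in the IAO basis and the charges are IAO charges, at B3LYP-D3(BJ)/def2-SVP. The path opens with a C9-O2 distance of 1.44 Å at the reactant end of the path and closes with a C3-S5 distance of 1.88 Å at the product end of the path. The saddle point shows C3-S5 at 2.56 Å and C9-O2 at 2.08 Å at the transition state. C3-S5 has covered 26% of the way to its product bond order, and C9-O2 has covered 63% of the way to its product bond order. As for the sequence, along the path C3-S5 lags behind C9-O2. The two forming and breaking bonds have made 44% of their change in bond order on average at the transition state. On the place of this structure along the path, the transition state is central, and the path runs in one stage. Within the allyl carbons, the same structure has a bond order of 1.46 for C7-C9 at the transition state and a bond order of 1.41 for C3-C7.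

What becomes of the charge on O2 as it leaves C9? The calculation sets O2 with a charge of -0.57 e at the reactant end of the path beside O2 with a charge of -0.76 e at the transition state. On sulfur, the pair is S5 with a charge of 1.23 e at the reactant end of the path and S5 with a charge of 1.40 e at the transition state.

How high is the climb to this saddle point, and where does the step end? For the energies, here the level is ωB97M-V/def2-TZVP//B3LYP-D3(BJ)/def2-SVP in the gas phase, energies are told in free energy (harmonic, 1 M) and a barrier is measured from the reactant at its lowest located minimum, save where something else is named. The calculation gives a barrier that comes to 34.3 kcal/mol above the reactant at its lowest located minimum, in free energy (harmonic, 1 M) at ωB97M-V/def2-TZVP//B3LYP-D3(BJ)/def2-SVP in the gas phase. The sulfone `C=CC(C)(C)S(=O)(=O)C1CC1` then closes the step with a -8.3 kcal/mol reaction energy between the reactant and the product, each at its lowest located minimum, in free energy (harmonic, 1 M) at ωB97M-V/def2-TZVP//B3LYP-D3(BJ)/def2-SVP in the gas phase.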